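`CC(C)(c1ccc(Cl)cc1)[C:9]#[CH:2].C[S:1][OH:7]`

The bonds to make are C2-H7 and C9-S1, the bond to break is O7-H7, and the drawing carries the labels of their non-hydrogen atoms, H7 being the hydrogen that starts on O7: `CC(C)(c1ccc(Cl)cc1)[C:9]#[CH:2].C[S:1][OH:7]>>CC(C)(c1ccc(Cl)cc1)[C:9](=[CH2:2])[S@:1](C)=[O:7]`. The step drawn here, read from left to right, is a syn addition of a sulfenic acid to an alkyne over five centres, giving the vinyl sulfoxide.

Two molecules stand on the left. The first, `[CH:2]#[C:9]C(C)(C)c1ccc(Cl)cc1`, is a terminal alkyne. Its two alkyne carbons differ as drawn: C2 is the end carbon and bears one hydrogen, while C9 is the inner carbon and is attached to a quaternary carbon with two methyl groups and a para-chlorophenyl ring. The second, `C[S:1][OH:7]`, is the sulfenic acid, with a methyl group on S1 and the hydrogen H7 on O7. One molecule stands on the right, `C=C([S@](C)=O)C(C)(C)c1ccc(Cl)cc1`, the vinyl sulfoxide, and every atom of both starting molecules is found in it, with nothing split off.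

H7 is the one atom that changes partner: the O7-H7 bond breaks, and the new C2-H7 bond makes C2 a methylene end with two hydrogens. The sulfur goes to the other alkyne carbon, where the new C9-S1 bond joins the two molecules. That places S1 on the inner carbon, next to the quaternary carbon. C2-C9 is drawn triple on the left and double on the right. The sulfur-oxygen link is drawn single in the acid and double in the sulfoxide, where O7 carries no hydrogen. S1 is drawn with a defined configuration in the product.

For both reaction energies the reactant side's energy is taken off the product side's: a difference between the separate, relaxed molecules of the two sides; the class is one in which two molecules become one; everything here is at B3LYP-D3(BJ)/def2-SVP in the gas phase, the geometries and harmonic frequencies too. This step's reaction energy is -27.5 kcal/mol in electronic energy and -24.4 kcal/mol with zero-point energy: a correction of +3.1 kcal/mol. Zero-point energy is what vibrations hold even at absolute zero; where two molecules join, part of their translation and rotation turns into new vibrations, which add to the product side's zero-point energy. Over 22,029 computed steps of every class in which two molecules become one (up to 28 non-hydrogen atoms), the median of the corrections is +4.5 kcal/mol and four in five fall between +3.4 kcal/mol and +5.6 kcal/mol; where no class is known, add 4.5 kcal/mol to the electronic reaction energy and keep a margin of 1.1 kcal/mol. That margin comes from the classes counted, most of them cycloadditions, and holds less often outside them. +2.9 kcal/mol is the median correction of 289 counted steps of this one class; four in five of them lie from +2.7 kcal/mol to +3.1 kcal/mol; the step told here stands at the upper end of that range. The reaction energy with zero-point energy of a further step of this class is estimated by its electronic reaction energy plus 2.9 kcal/mol, the margin being 0.2 kcal/mol, as far as that range reaches from the median; a margin here is on the correction alone, not on the reaction energy's own accuracy. For this step the coarser estimate is -23.0 kcal/mol, the computed value -24.4 kcal/mol: 1.4 kcal/mol away, outside the coarser rule's margin of 1.1 kcal/mol. By the class's median, -27.5 kcal/mol plus 2.9 kcal/mol, the estimate for this step is -24.6 kcal/mol: a gap of 0.2 kcal/mol to the computed -24.4 kcal/mol, inside the class's margin of 0.2 kcal/mol; on this step the class's rule is the closer of the two.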